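How high is the barrier when the amide group turns in these two molecules? OrbMol v2 (a neural network potential) supplied the energies and structures. Now to the drawings. Case A is `[N:2]1([C:3]([c:6]2cc(-n3cccn3)ccc2)=[O:4])[CH2:5][C@@H](C(C[CH2:1]1)(F)F)Oc1nc2c(cccc2)cc1`. Its carbonyl carbon C3 sits on C6 of a benzene ring, and that ring carries a pyrazole, attached through a nitrogen, at the meta position. N2 belongs to a piperidine ring, where C1 and C5 are the two carbons bonded to it. C5 leads to a ring carbon carrying an oxygen, and that oxygen links to a quinoline. C1 leads through a methylene group to a carbon with two fluorines, which closes the ring to the oxygen-bearing carbon. Case B is `c1(NC(=O)Nc2cccc3c2cccc3)sc(c[c:12]1[C:7](=[O:9])[N:11]1[CH2:8]CNS(=O)(C[CH2:10]1)=O)C(C)(C)C`. Its carbonyl carbon C7 sits on C12 of a thiophene ring, which also carries a tertiary butyl group and, on the carbon beside C12, a urea ending in a naphthalene. N11 belongs to a ring that also holds a sulfonyl group and a second nitrogen. C8 leads through a methylene group to that second nitrogen, and C10 leads through a methylene group to the sulfur. At the moving part both drawings show an aromatic carbon on the carbonyl carbon and a ring nitrogen with two methylene groups. They differ in the aromatic ring and in the ring around the nitrogen. Each shows a rotation around the carbon-nitrogen bond in a tertiary amide. Take case A first. In the starting form C1 of case A stands on the side of O4, and in the final form C5 does. C3-C6 of case A turns as well on the way. C3-N2 of case A is 1.38 Å in the starting form, 1.44 Å at the top of the barrier and 1.37 Å in the final form. Gas-phase electronic energy is meant, counted from the starting form. The path crosses a saddle point 15.9 kcal/mol above the start for case A. One starting conformer of each molecule was followed. The second minimum of case A sits 4.1 kcal/mol above the first. OrbMol v2 was fitted to ωB97M-V/def2-TZVPD. Turn now to the other drawing. The side of O9 of case B is held by C10 in the starting form and by C8 in the final form. A turn about C12-C7 of case B comes with the motion. At the top of the barrier the torsion angle O9-C7-N11-C8 of case B comes to 66°; it is about 165° in the starting form and about 10° in the final form. The torsion angle O9-C7-N11-C10 of case B goes from about -5° in the starting form to -67° at the top of the barrier and to about -150° in the final form. At the top of the barrier both groups on N11 of case B lean toward O9, one on each face of the carbonyl plane. At the top of the barrier C7-N11 of case B comes to 1.44 Å; it is 1.37 Å in the starting form and 1.38 Å in the final form. In the starting form the sum of the three bond angles at N11 of case B is 359°, at the top of the barrier about 340°, in the final form 357°. C7-C12 of case B goes from 1.47 Å in the starting form to 1.44 Å at the top of the barrier and to 1.47 Å in the final form. C7-O9 of case B goes from 1.24 Å in the starting form to 1.23 Å at the top of the barrier and to 1.23 Å in the final form. The path here crosses a barrier of 10.5 kcal/mol for case B. The step of case B ends 1.5 kcal/mol above its start. That step also carries a return barrier of case B of 9.0 kcal/mol. Each molecule has a single computed transition state here, and more may exist. Now the two cases can stand side by side. Case B passes over a barrier 5.4 kcal/mol lower than that of case A. The benzene ring and piperidine of the one face the thiophene ring and sulfonyl ring of the other. These are different molecules, so a gap in barrier need not come from the axis alone.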